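`C[CH:7]([C:6](O)=[O:8])[CH:9](N)[OH:5]`

The ring of atoms in which the bonds change at the saddle point has six members: H5, O5, C9, C7, C6 and O8. The reaction as drawn is `C[CH:7]([C:6](O)=[O:8])[CH:9](N)[OH:5]>>C[CH:7]=[C:6](O)[OH:8].N[CH:9]=[O:5]`. The class of this step gathers steps that start from one molecule, drawn from two public data sets and recomputed at one level, in each of which, as here, a hydrogen-oxygen bond forms, a carbon-carbon bond breaks, a hydrogen-oxygen bond breaks, a carbon-carbon single bond becomes a double bond, a carbon-oxygen single bond becomes a double bond and a carbon-oxygen double bond becomes a single bond. In the steps of one class the same bonds change and the same ones share an atom; the members have at most 10 non-hydrogen atoms. The reactant is a carboxylic acid. C6 is the acid carbon, and it bears the carbonyl oxygen O8 and a hydroxyl group. C7, joined to C6, carries a methyl group and one hydrogen. C9, joined to C7, carries an amino group, one hydrogen and the hydroxyl oxygen O5, and O5 bears H5. The H5-O5 bond breaks and the O8-H5 bond forms, which places H5 on the former carbonyl oxygen of the acid. The C7-C9 bond breaks, and the one molecule comes apart into two. C9-O5 rises to a double bond, C6-C7 rises to a double bond, and C6-O8 drops to a single bond. One product is formamide, in which C9 bears the amino group, one hydrogen and the new carbonyl oxygen O5. The other has a new double bond between C7, with its methyl group and hydrogen, and C6, which now bears two hydroxyl groups. Measured from the minimum at the reactant end of the path, the two barriers share one level, B3LYP-D3(BJ)/def2-SVP in the gas phase, which also gave geometries and harmonic frequencies; in this class one molecule passes through the saddle point. No vibration is ever at rest; what all of them keep at absolute zero is the zero-point energy, and its change enters the barrier. For this step the calculation gives 25.8 kcal/mol in electronic energy and 21.3 kcal/mol with zero-point energy: its correction is -4.5 kcal/mol. 31 steps counted for the class: a median correction of -3.7 kcal/mol, four in five between -4.4 kcal/mol and -2.2 kcal/mol; this step's correction lies under that range. An estimate for a further step of the class: its electronic barrier with 3.7 kcal/mol taken off, give or take 1.5 kcal/mol; at least four counted steps in five bear that out. The rule's answer for this step is 22.1 kcal/mol, the calculated barrier 21.3 kcal/mol; they part by 0.8 kcal/mol: inside the margin; the margin is the greater distance from the median to an end of the range, so a step past the end nearer the median may still fall inside it. With the geometries unchanged, a better level, ωB97M-V/def2-TZVP, gives this step an electronic barrier of 33.1 kcal/mol.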